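`COC(OC)[C:3](=[C:8]=[O:2])[C:5](C)=[O:4].C[C:7]#[CH:9]>>COC(OC)[c:3]1[c:8](=[O:2])[cH:9][c:7](C)[o:4][c:5]1C`

`C[C:5](=[O:4])[C:3](c1ccccn1)=[C:8]=[O:2].C[C:7]#[CH:9]>>C[c:5]1[o:4][c:7](C)[cH:9][c:8](=[O:2])[c:3]1-c1ccccn1`

Taken from left to right as drawn, the one reaction is a [4+2] cycloaddition of an alpha-oxoketene with an alkyne to a 4H-pyran-4-one and so is the other.

The dimethoxymethyl member and the 2-pyridyl member start from the same alkyne, whose C7 carries a methyl group and whose C9 carries a hydrogen, and in each the other molecule on the left-hand side is a ketene with an acetyl group on C3. In that ketene, C3 is doubly bonded to C8, C8 is doubly bonded to O2, and the acetyl group joins C3 through C5, which is doubly bonded to O4 and carries a methyl group. The right-hand side of each reaction is one molecule, a six-membered ring of O4, C5, C3, C8, C9 and C7, with O2 as a carbonyl oxygen on C8 and a methyl group on each of C5 and C7. Two bonds stand on the right-hand side that the left-hand side lacks: O4-C7 and C8-C9. No pair of atoms bonded on the left-hand side is separated on the right-hand side. C3-C8 drops to a single bond, O4-C5 drops to a single bond, C5-C3 rises to a double bond, and C7-C9, a triple bond on the left-hand side, is a double bond on the right-hand side. The dimethoxymethyl member carries a dimethoxymethyl group on C3, attached through the carbon that bears the two methoxy oxygens; the 2-pyridyl member carries a 2-pyridyl group on C3, attached through the ring carbon next to the ring nitrogen. On both sides of each reaction the group stands on C3, an atom of C3-C8 and C5-C3, and next to C8, an end of the new C8-C9 bond.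

The same structures, optimised at B3LYP-D3(BJ)/def2-SVP, are used for both kinds of energy, and the harmonic frequencies come from that level; one definition serves both members: right-hand side less left-hand side, taken between the separate, relaxed molecules of the two sides; a difference of 1.0 kcal/mol or less is too close to call; above that, the lower reaction energy is the more negative or less positive one; neither the level nor the medium changes: each number is a reaction energy at B3LYP-D3(BJ)/def2-SVP in the gas phase; each free energy is that of ideal gases at 1 atm and 298.15 K; a product that is one molecule has less free motion than the two reactants had, and only the free energy counts that loss of entropy.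

The reaction energies in electronic energy are -65.2 kcal/mol (the dimethoxymethyl member) and -62.1 kcal/mol (the 2-pyridyl member): a difference of 3.1 kcal/mol, and the dimethoxymethyl member lies lower.

In free energy the reaction energy of the dimethoxymethyl member is -46.3 kcal/mol and that of the 2-pyridyl member -43.5 kcal/mol, so that the dimethoxymethyl member lies 2.8 kcal/mol lower.

Run the 2-pyridyl member's reaction forwards and the dimethoxymethyl member's backwards, on paper: the energy of that exchange is the 2-pyridyl member's reaction energy less the dimethoxymethyl member's.

On going from electronic energy to free energy the reaction energy of the dimethoxymethyl member shifts by +18.9 kcal/mol, the one of the 2-pyridyl member by +18.6 kcal/mol; the difference between the two changes by 0.3 kcal/mol, from +3.1 kcal/mol to +2.8 kcal/mol.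

For 333 pairs from 229 reactions of the class, one reaction energy shifts by 18.8 kcal/mol and a pair's difference by 0.5 kcal/mol (median sizes); in eight pairs out of ten the difference changes by 1.1 kcal/mol at most; for the 217 pairs that can be ranked in electronic energy, the ranking in free energy is the same in 201, reversed in none and too close to call in 16; this pair was itself counted.

Given a further pair from this class, carry the difference in electronic energy over unchanged; eight times out of ten the difference in free energy lies within 1.1 kcal/mol of that; in 201 of the 217 ranked pairs the lower member stays the same; the 0.5 kcal/mol of a difference compares with 18.8 kcal/mol for a reaction energy on its own: at least double; agreement between the two settings is counted; the accuracy of the harmonic treatment is a separate matter.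

Carried over unchanged, this pair's difference would be off by 0.3 kcal/mol, within the 1.1 kcal/mol allowed; the dimethoxymethyl member stays the lower member, in electronic energy and in free energy.

How often such an estimate holds was counted on some computed cases of the class; for further cases it may hold less often.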